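`C=CC[N+:1](=[CH2:9])[O-:2].C[C:7]#[CH:8]>>C=CC[N:1]1[CH2:9][CH:8]=[C:7](C)[O:2]1`

`C=CC[N+:1](=[CH2:9])[O-:2].c1cncc([C:7]#[CH:8])c1>>C=CC[N:1]1[CH2:9][CH:8]=[C:7](c2cccnc2)[O:2]1`

Each of the two reactions drawn here, read from left to right, is a 1,3-dipolar cycloaddition of a nitrone to an alkyne.

The nitrone is the same molecule in the methyl member and in the 3-pyridyl member. Its nitrogen N1 carries a formal positive charge, a double bond to the methylene carbon C9, a single bond to the oxygen O2 with its formal negative charge, and an allyl group whose carbon-carbon double bond is drawn unchanged in the products. The other partner in each member is a terminal alkyne, with a triple bond between C7 and C8 and a hydrogen on C8. In both members two new bonds form, C9-C8 and O2-C7. C9-N1 drops to a single bond, C8-C7 drops to a double bond, and the formal charges on N1 and O2 are gone. As drawn, no bond breaks.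

The one group that is changed sits on C7, an atom that gains a bond. In the methyl member that group is methyl, and the alkyne is propyne. In the 3-pyridyl member it is a 3-pyridyl group, a six-membered ring holding one ring nitrogen and joined to C7 through a ring carbon separated from that nitrogen by one other ring carbon. Each product holds a five-membered ring of N1, C9, C8, C7 and O2, with a double bond between C8 and C7, the allyl group on N1 and the changed group on C7.

All barriers here are electronic energies in the gas phase; both levels use one set of geometries, optimised at B3LYP-D3(BJ)/def2-SVP; a barrier means, for both members, the height above the separated molecules; gaps of 1.0 kcal/mol or less are left uncalled. At B3LYP-D3(BJ)/def2-SVP one finds a barrier of 7.7 kcal/mol for the methyl member and of 6.1 kcal/mol for the 3-pyridyl member; the 3-pyridyl member's is the lower by 1.6 kcal/mol. The barriers at B3LYP-D3(BJ)/def2-TZVP are 11.8 kcal/mol for the methyl member and 10.8 kcal/mol for the 3-pyridyl member; at 1.0 kcal/mol apart the two are too close to call. From B3LYP-D3(BJ)/def2-SVP to B3LYP-D3(BJ)/def2-TZVP the methyl member's barrier moves by +4.1 kcal/mol and the 3-pyridyl member's by +4.7 kcal/mol; with its sign, as the 3-pyridyl member's barrier less the methyl member's, the gap reads -1.6 kcal/mol and then -1.0 kcal/mol: a move of 0.6 kcal/mol. Among 266 counted pairs that 274 reactions of the class form, a single barrier moves by a median of 4.9 kcal/mol, the gap of a pair by a median of 0.4 kcal/mol, signs left aside; eight of ten gaps stay within 0.8 kcal/mol; counted over the 183 pairs whose gap is called at B3LYP-D3(BJ)/def2-SVP: the same order at B3LYP-D3(BJ)/def2-TZVP in 165, the other order in none, too close to call in 18; the count takes in this pair too. Where a further pair of the class comes in, the gap at B3LYP-D3(BJ)/def2-TZVP is usually found within 0.8 kcal/mol of the gap at B3LYP-D3(BJ)/def2-SVP; a single barrier is another matter: its median move, 4.9 kcal/mol, is at least twice the gap's, 0.4 kcal/mol; these numbers leave aside how near either level comes to the truth. The gap of this pair moves by 0.6 kcal/mol, which lies within the 0.8 kcal/mol that covers eight cases of ten; the order of the two is called at B3LYP-D3(BJ)/def2-SVP and too close to call at B3LYP-D3(BJ)/def2-TZVP.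

How often such an estimate holds was counted on some computed cases of the class; for further cases it may hold less often.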